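Let us put the step on the board: `F/[CH:5]=[CH:2]/[CH:9]=[CH2:8].Fc1cc(F)cc([CH:1]=[O:4])c1>>Fc1cc(F)cc([C@H:1]2[CH2:8][CH:9]=[CH:2][C@@H:5](F)[O:4]2)c1`. A fluorine sits on C5, at one end of the diene, and C2 next to it carries a hydrogen. The other end, C8, is a bare methylene end. C1 is the aldehyde carbon, and it carries a phenyl ring with two fluorines meta to it. O4 is the carbonyl oxygen.

As drawn, from left to right, this step is a hetero-Diels-Alder reaction of a diene with a heterodienophile.

Two bonds form, C8-C1 and C5-O4, and the product is a six-membered ring. C9-C2 rises to a double bond, while C8-C9, C2-C5 and C1-O4 each drops to a single bond. We follow the endo path, where the reacting atoms form a ring of six atoms at the transition state.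

What would we expect from these drawings alone? The forecaster reasoned that the two meta fluorines would lower the empty orbital of the carbonyl. The forecaster thought that the fluorine on C5 would leave the diene a weak donor. The forecaster argued that an aldehyde carbonyl would be a reluctant dienophile with no Lewis acid present. The forecaster concluded that the barrier would lie above that of an all-carbon cycloaddition.

The forecaster reasoned that two pi bonds would give way to two sigma bonds, one of them a strong carbon-oxygen bond. It reasoned that losing the strong carbonyl pi bond would cost energy. It thought that fluorine and oxygen on C5 would give some stabilisation back. The forecaster concluded that the step would release energy on balance.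

Now we need a first energy. The level is ωB97M-V/def2-TZVP//B3LYP-D3(BJ)/def2-SVP in the gas phase, the energies are given in electronic energy and a barrier is counted from the separated molecules, unless something else is named. In the calculation the climb to the saddle point comes out as a barrier of 20.5 kcal/mol in electronic energy above the separated molecules at ωB97M-V/def2-TZVP//B3LYP-D3(BJ)/def2-SVP in the gas phase. Concerning that climb, the blind forecast of 31.0 kcal/mol for the barrier in electronic energy above the separated molecules at ωB97M-V/def2-TZVP//B3LYP-D3(BJ)/def2-SVP in the gas phase was 10.5 kcal/mol too high.

Let us walk through the kinds of energy, one at a time. Next comes a barrier of 22.4 kcal/mol in electronic energy with zero-point energy above the separated molecules at ωB97M-V/def2-TZVP//B3LYP-D3(BJ)/def2-SVP in the gas phase. The enthalpy of activation is the enthalpy difference between the saddle point and the starting point: electronic energy, zero-point energy, thermal energy of motion and the pressure-volume term. For this kind of energy we write a barrier of 21.5 kcal/mol in enthalpy above the separated molecules at ωB97M-V/def2-TZVP//B3LYP-D3(BJ)/def2-SVP in the gas phase. Turning to free energy, we find a barrier of 35.8 kcal/mol in free energy (harmonic, 1 atm) above the separated molecules at ωB97M-V/def2-TZVP//B3LYP-D3(BJ)/def2-SVP in the gas phase. The Grimme treatment of the low modes gives a barrier of 36.8 kcal/mol in free energy (low modes after Grimme, 1 atm) above the separated molecules at ωB97M-V/def2-TZVP//B3LYP-D3(BJ)/def2-SVP in the gas phase. The other standard state brings a barrier of 33.9 kcal/mol in free energy (harmonic, 1 M) above the separated molecules at ωB97M-V/def2-TZVP//B3LYP-D3(BJ)/def2-SVP in the gas phase. With both changes in place, we have a barrier of 34.9 kcal/mol in free energy (low modes after Grimme, 1 M) above the separated molecules at ωB97M-V/def2-TZVP//B3LYP-D3(BJ)/def2-SVP in the gas phase.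

Where else can the count start? The reactant end of the path is a minimum of its own, the complex of the two partners. From this zero we write a barrier of 22.8 kcal/mol in electronic energy above the complex of the two partners at ωB97M-V/def2-TZVP//B3LYP-D3(BJ)/def2-SVP in the gas phase. The free-energy counterpart is a barrier of 27.3 kcal/mol in free energy (harmonic, 1 M) above the complex of the two partners at ωB97M-V/def2-TZVP//B3LYP-D3(BJ)/def2-SVP in the gas phase.

Where does the step lead? The step has a -27.8 kcal/mol reaction energy in electronic energy between the minima at the two ends of the path at ωB97M-V/def2-TZVP//B3LYP-D3(BJ)/def2-SVP in the gas phase. The same step has a -24.2 kcal/mol reaction energy in electronic energy between the minima at the two ends of the path at B3LYP-D3(BJ)/def2-SVP in the gas phase. It also has a -30.1 kcal/mol reaction energy in electronic energy between the separate, relaxed molecules of the two sides at ωB97M-V/def2-TZVP//B3LYP-D3(BJ)/def2-SVP in the gas phase. The blind forecast of -20.0 kcal/mol for the reaction energy in electronic energy between the separate, relaxed molecules of the two sides at ωB97M-V/def2-TZVP//B3LYP-D3(BJ)/def2-SVP in the gas phase was 10.1 kcal/mol too high.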